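`C/[N:5]=[C:1](\C)[O:9][c:3]1ccccc1-c1ccoc1`

C3-N5 has to be made and C3-O9 has to be broken, in this change: `C/[N:5]=[C:1](\C)[O:9][c:3]1ccccc1-c1ccoc1>>C[N:5]([C:1](C)=[O:9])[c:3]1ccccc1-c1ccoc1`. The step drawn here, read from left to right, is a Chapman rearrangement.

The reactant, `C/[N:5]=[C:1](\C)[O:9][c:3]1ccccc1-c1ccoc1`, is an aryl imidate. Four labelled atoms carry the whole story: C1, C3, N5 and O9. C1 is the imidate carbon: it has a methyl group, a double bond to N5 and a single bond to O9. N5 has one methyl group besides C1, and as drawn that methyl stands on the same side of the double bond as the methyl group on C1. O9 bridges C1 and the six-membered benzene ring, where it is attached at C3. The ring carbon next to C3 carries a furan, a five-membered ring with one oxygen, joined through a carbon one atom removed from that furan oxygen. Note for later: the furan and the two methyl groups appear in none of the bond changes.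

In the reactant the labelled atoms form an open chain, C3 to O9 to C1 to N5, and the new bond joins the two ends of that chain. C3-N5 forms and C3-O9 breaks. In the same step O9-C1 rises to a double bond and C1-N5 drops to a single bond. Those last two keep their atoms and change only in order. Nothing leaves and nothing comes in: one molecule on each side, and the two are isomers.

The product, `C[C:1](=[O:9])[N:5](C)[c:3]1ccccc1-c1ccoc1`, is a tertiary amide: N5 now bears three carbons, C1, C3 and its methyl group, and O9 is the carbonyl oxygen on C1.

Both barriers count from the reactant at its lowest located minimum, at B3LYP-D3(BJ)/def2-SVP, with geometries and harmonic frequencies of that level, as an ideal gas at 298.15 K and 1 atm; in this class one molecule passes through the saddle point. From electronic to Gibbs free energy a barrier adds three changes: zero-point energy, thermal enthalpy, and entropy times minus the temperature. 40.0 kcal/mol in electronic energy, 39.1 kcal/mol in free energy: a correction of -0.9 kcal/mol. Over 127 counted reactions of the class: a median of -1.0 kcal/mol, -1.7 kcal/mol to -0.5 kcal/mol for four in five; here it lies inside that range. What to try on a further reaction of the class: take off 1.0 kcal/mol, allow a margin of 0.7 kcal/mol; at least four cases in five stayed inside that. 40.0 kcal/mol less 1.0 kcal/mol leaves 39.0 kcal/mol; computed: 39.1 kcal/mol; the gap, 0.1 kcal/mol, lies inside the margin.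

How often such an estimate holds was counted on some computed cases of the class; for further cases it may hold less often.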